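What changes at the labelled atoms when this aryl isocyanide becomes its nitrile, and which bonds are involved? On the left stands `CC(C)Oc1ccc[c:3]([N+:1]#[C-:5])c1`: a benzene ring whose carbon C3 carries N1, with N1 triple-bonded to the terminal carbon C5, and an isopropoxy group sits on the ring carbon meta to C3. On the right stands `CC(C)Oc1ccc[c:3]([C:5]#[N:1])c1`: the same ring and ether, with C3 now carrying C5, and C5 triple-bonded to the terminal nitrogen N1, which makes a cyano group. As drawn, from left to right, this step is a rearrangement of an isocyanide to a nitrile.

In the reactant, N1 bears a formal positive charge and C5 a formal negative charge. In the product, both atoms are formally neutral. The new bond is C3-C5, a single bond from the ring carbon to the carbon of the cyano group. The bond that is gone is C3-N1, the single bond from the ring carbon to nitrogen. Neither N1 nor C5 carries a hydrogen. The ring neighbours of C3 are two carbons that each bear one hydrogen, and one of these lies between C3 and the oxygen-bearing ring carbon.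

A reaction energy is the difference between the reactant and the product, each at its lowest located minimum; both levels are run on one set of geometries, from B3LYP-D3(BJ)/def2-SVP; the comparison is of electronic energies in the gas phase. For this step the calculation gives a reaction energy of -19.3 kcal/mol at B3LYP-D3(BJ)/def2-SVP and of -21.0 kcal/mol at B3LYP-D3(BJ)/def2-TZVP; that is a shift of -1.7 kcal/mol. For this class (192 counted steps), the median shift is -1.6 kcal/mol and eight of ten fall between -1.7 kcal/mol and -1.3 kcal/mol; among those counted, this step lies at the lower end of that span. As to a further step of the class, the estimate of the reaction energy at B3LYP-D3(BJ)/def2-TZVP is the value at B3LYP-D3(BJ)/def2-SVP less 1.6 kcal/mol, allowing 0.3 kcal/mol (how far the span above reaches from its median); what the margin covers is the shift's spread among the counted steps, not the error of either level. For this step the rule yields -19.3 kcal/mol less 1.6 kcal/mol, that is -20.9 kcal/mol; the value computed at B3LYP-D3(BJ)/def2-TZVP is -21.0 kcal/mol; 0.1 kcal/mol apart, inside the margin.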